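`C[N:6](C)C.C=CC[CH2:4][Cl:3]`

Start with what sits on the reacting atoms. The nitrogen N6 carries three methyl groups and nothing else. The carbon C4 is a plain methylene end bearing the chlorine Cl3. Its one carbon neighbour is another methylene, and that methylene carries the vinyl group. The reaction as drawn is `C[N:6](C)C.C=CC[CH2:4][Cl:3]>>C=CC[CH2:4][N+:6](C)(C)C.[Cl-:3]`. The step drawn here, read from left to right, is a Menshutkin reaction (an amine with an alkyl halide). The new bond N6-C4 forms and C4-Cl3 breaks in the same step. Two neutral molecules go in, and a cation and a chloride anion come out.

The forecaster reasoned that a primary, unbranched carbon should suit attack from the back side. It argued that the vinyl group could not conjugate with C4 and should nudge the barrier up slightly. It thought the amine a compact, good nucleophile. The forecaster judged chloride a moderate leaving group. It reasoned that an amine should attack an alkyl chloride slowly, and it inferred a barrier to match. At the far end of the step, the forecaster expected the strong new carbon-nitrogen bond and the solvation of two ions to slightly outweigh two costs: the lost carbon-chlorine bond and the price of four alkyl groups on nitrogen. It concluded that the ion pair should lie below the neutral reactants.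

Before any figures, the ground rules: the level is ωB97M-V/def2-TZVP//B3LYP-D3(BJ)/ma-def2-SVP (with p functions on hydrogen) in a conductor-like polarizable continuum model of acetonitrile and the energies are given in electronic energy, unless something else is named; a barrier is counted from the separated molecules; the geometries were optimised in that medium too. The calculation finds a 14.5 kcal/mol barrier in electronic energy above the separated molecules at ωB97M-V/def2-TZVP//B3LYP-D3(BJ)/ma-def2-SVP (with p functions on hydrogen) in a conductor-like polarizable continuum model of acetonitrile. On the height of the climb, the blind forecast of 23.0 kcal/mol for the barrier in electronic energy above the separated molecules at ωB97M-V/def2-TZVP//B3LYP-D3(BJ)/ma-def2-SVP (with p functions on hydrogen) in a conductor-like polarizable continuum model of acetonitrile was 8.5 kcal/mol too high.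

That figure is only the bare electronic one, and a working chemist will meet others for the same saddle point. Next in line stands a 15.3 kcal/mol barrier in electronic energy with zero-point energy above the separated molecules at ωB97M-V/def2-TZVP//B3LYP-D3(BJ)/ma-def2-SVP (with p functions on hydrogen) in a conductor-like polarizable continuum model of acetonitrile. The enthalpy of activation is the heat that must go in to bring the molecules from the starting point up to the saddle point. For this pair the figure is a 15.4 kcal/mol barrier in enthalpy above the separated molecules at ωB97M-V/def2-TZVP//B3LYP-D3(BJ)/ma-def2-SVP (with p functions on hydrogen) in a conductor-like polarizable continuum model of acetonitrile. Free energy is the next kind, and there the calculation arrives at a 26.1 kcal/mol barrier in free energy (harmonic, 1 atm) above the separated molecules at ωB97M-V/def2-TZVP//B3LYP-D3(BJ)/ma-def2-SVP (with p functions on hydrogen) in a conductor-like polarizable continuum model of acetonitrile. Going from electronic energy to free energy (harmonic, 1 atm) at B3LYP-D3(BJ)/ma-def2-SVP (with p functions on hydrogen) in a conductor-like polarizable continuum model of acetonitrile raises the barrier, counted from the separated molecules, by 11.6 kcal/mol. Grimme's treatment of the low modes gives a 26.8 kcal/mol barrier in free energy (low modes after Grimme, 1 atm) above the separated molecules at ωB97M-V/def2-TZVP//B3LYP-D3(BJ)/ma-def2-SVP (with p functions on hydrogen) in a conductor-like polarizable continuum model of acetonitrile. A change of standard state gives a 24.2 kcal/mol barrier in free energy (harmonic, 1 M) above the separated molecules at ωB97M-V/def2-TZVP//B3LYP-D3(BJ)/ma-def2-SVP (with p functions on hydrogen) in a conductor-like polarizable continuum model of acetonitrile. The same change with Grimme's low modes gives a 24.9 kcal/mol barrier in free energy (low modes after Grimme, 1 M) above the separated molecules at ωB97M-V/def2-TZVP//B3LYP-D3(BJ)/ma-def2-SVP (with p functions on hydrogen) in a conductor-like polarizable continuum model of acetonitrile.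

Now the question of where to start counting. The two partners also form a complex at the reactant end of the path, and that minimum is a second zero. From that minimum comes a 16.9 kcal/mol barrier in electronic energy above the complex of the two partners at ωB97M-V/def2-TZVP//B3LYP-D3(BJ)/ma-def2-SVP (with p functions on hydrogen) in a conductor-like polarizable continuum model of acetonitrile. The free-energy count from the same place stands at a 19.9 kcal/mol barrier in free energy (harmonic, 1 atm) above the complex of the two partners at ωB97M-V/def2-TZVP//B3LYP-D3(BJ)/ma-def2-SVP (with p functions on hydrogen) in a conductor-like polarizable continuum model of acetonitrile. Counted from the complex of the two partners the barrier in electronic energy at B3LYP-D3(BJ)/ma-def2-SVP (with p functions on hydrogen) in a conductor-like polarizable continuum model of acetonitrile is 2.7 kcal/mol higher than counted from the separated molecules. One caution: in a basis of this size each partner borrows the other's basis functions once the two are close, which lowers the complex and the transition state by a few kcal/mol against the separated molecules (basis-set superposition).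

That leaves the question of where the step goes. The step ends with a reaction energy of -22.1 kcal/mol in electronic energy between the minima at the two ends of the path at ωB97M-V/def2-TZVP//B3LYP-D3(BJ)/ma-def2-SVP (with p functions on hydrogen) in a conductor-like polarizable continuum model of acetonitrile. The geometry method gives a reaction energy of -27.5 kcal/mol in electronic energy between the minima at the two ends of the path at B3LYP-D3(BJ)/ma-def2-SVP (with p functions on hydrogen) in a conductor-like polarizable continuum model of acetonitrile. The calculation also has a reaction energy of -18.6 kcal/mol in electronic energy between the separate, relaxed molecules of the two sides at ωB97M-V/def2-TZVP//B3LYP-D3(BJ)/ma-def2-SVP (with p functions on hydrogen) in a conductor-like polarizable continuum model of acetonitrile. The blind forecast of -6.0 kcal/mol for the reaction energy in electronic energy between the separate, relaxed molecules of the two sides at ωB97M-V/def2-TZVP//B3LYP-D3(BJ)/ma-def2-SVP (with p functions on hydrogen) in a conductor-like polarizable continuum model of acetonitrile was 12.6 kcal/mol too high.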